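The reactant `C[C:4](=O)[CH:7](O)N[C:5](N)=[O:6]` carries an acetyl group on a carbon that also bears a hydroxyl group and a nitrogen. That carbon is C7, and the acetyl carbonyl carbon joined to it is C4. The nitrogen on C7 leads on to a urea unit, whose carbonyl carbon is C5 and whose oxygen is O6; C5 holds an amino group as well. In the product `C[C:4](=O)[O:6][C:5]1(N)N[CH:7]1O` the acetyl group sits on O6 as an ester, and C5, the linking nitrogen and C7 make up a three-membered ring. Reading one drawing against the other, C7-C4 breaks, C4-O6 forms and C7-C5 forms, while C5-O6 drops to a single bond. The four labelled atoms C4, C7, C5 and O6 are the ones that trade partners.

What would one anticipate from the drawings alone? The forecaster reasoned that a carbon-carbon bond would have to be cleaved with poor support for the fragments left on either side. It thought the acetyl group a reluctant migrating group, so it expected a very demanding climb. The forecaster pictured O6 reaching toward C4 as the opening motion, with C7-C4 expected to lengthen and break as that contact tightened. Only afterwards, in the forecaster's view, would C7 swing in and close onto C5, so that C7-C4 should change before C7-C5. The forecaster judged the product to lie well above the reactant and assumed that the ring closure would come after the region of the transition state. It therefore expected a late transition state. The path should, it concluded, run in two stages through one transition state: acyl transfer with cleavage, then ring closure.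

Two conventions are needed for what comes next. For the energies, barriers are counted from the minimum at the reactant end of the path; unless something else is named they are given in electronic energy, in the gas phase, at B3LYP-D3(BJ)/def2-SVP. For the bonding, the charges are IAO charges and the bond orders are of Wiberg's kind, in the IAO basis.

The place to look in the middle of the path is the acetyl carbon, which stands between the carbon it leaves and the oxygen it joins: 51% into the stretch of the path in which the bonds change, the electronic energy at B3LYP-D3(BJ)/def2-SVP in the gas phase stands at 78.3 kcal/mol above the minimum at the reactant end of the path; C7-C5 is 2.00 Å long (bond order 0.15), C4-O6 is 1.66 Å long (0.50), C7-C4 is 2.06 Å long (0.50). The top of the profile in the calculation is a barrier of 82.2 kcal/mol in electronic energy above the minimum at the reactant end of the path at B3LYP-D3(BJ)/def2-SVP in the gas phase. A single-point evaluation on the same geometries yields a barrier of 80.5 kcal/mol in electronic energy above the minimum at the reactant end of the path at ωB97M-V/def2-TZVP//B3LYP-D3(BJ)/def2-SVP in the gas phase. As for the height, the blind forecast of 55.0 kcal/mol for the barrier in electronic energy above the minimum at the reactant end of the path at B3LYP-D3(BJ)/def2-SVP in the gas phase came out 27.2 kcal/mol too low.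

Where along the bond changes does this top lie? The transition state comes at 61% of the stretch of the path in which the bonds change. Concerning its position, the blind forecast that the transition state would be late does not hold: judged by how far the bond changes have come, the transition state is central. One statement about relative progress there is available: at the transition state, C4-O6 is further along than C7-C5. The blind forecast that C7-C4 would change before C7-C5 along the path has the numbers leaning in its favour: in the middle of the path they put C7-C4 ahead, though not by enough on every measure for a firm call. On the form of the profile, the forecast that the path would run in two stages does not hold: the path runs in one stage.

What remains is the product end, where the small ring and the ester linkage can be inspected: 100% into the stretch of the path in which the bonds change, the electronic energy at B3LYP-D3(BJ)/def2-SVP in the gas phase stands at 58.0 kcal/mol above the minimum at the reactant end of the path; C7-C5 is 1.52 Å long (bond order 0.87), C4-O6 is 1.40 Å long (0.93), C7-C4 is 2.44 Å long (0.02).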